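How high is the barrier of this step, and how much does that number depend on the level of theory?

Let us begin with the drawing: `[NH:7]=[CH2:3].[H]/N=[CH:1]\[CH:4](CN)[NH2:2]>>[H]/N=[CH:1]\[CH2:3][NH2:7].[H]/[N:2]=[CH:4]/CN`. C4 carries three groups besides its hydrogen: the amino group of N2, which holds H2; an aminomethyl group; and the imine carbon C1. The other molecule is a bare imine, a methylene end C3 double-bonded to N7.

Now read across the arrow. C1 ends up on C3, and H2 ends up on N7. C3-C1 forms and N7-H2 forms, while C4-C1 breaks and N2-H2 breaks, all in the same step. C4-N2 rises to a double bond, and C3-N7 drops to a single bond. At the saddle point the reacting atoms C1, C3, N7, H2, N2 and C4 form a ring of six atoms.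

That saddle point and the minima on both sides were optimised at B3LYP-D3(BJ)/def2-SVP in the gas phase. The levels B3LYP/def2-SVP and ωB97M-V/def2-TZVP are single points on those geometries. Two questions are open. What barrier does each level give? And how large is the shift from one level to the next?

Unless something else is named, an energy here is an electronic energy at B3LYP-D3(BJ)/def2-SVP in the gas phase, and a barrier is counted from the separated molecules. For this step the calculation arrives at a 48.8 kcal/mol barrier in electronic energy above the separated molecules at B3LYP-D3(BJ)/def2-SVP in the gas phase. The first single point gives a 56.0 kcal/mol barrier in electronic energy above the separated molecules at B3LYP/def2-SVP//B3LYP-D3(BJ)/def2-SVP in the gas phase. The second single point gives a 61.1 kcal/mol barrier in electronic energy above the separated molecules at ωB97M-V/def2-TZVP//B3LYP-D3(BJ)/def2-SVP in the gas phase.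

Now the two sides of the arrow. Here the calculation has a reaction energy in electronic energy between the separate, relaxed molecules of the two sides at B3LYP-D3(BJ)/def2-SVP in the gas phase that comes to -3.3 kcal/mol. The first single point brings a reaction energy in electronic energy between the separate, relaxed molecules of the two sides at B3LYP/def2-SVP//B3LYP-D3(BJ)/def2-SVP in the gas phase that comes to -4.5 kcal/mol. The second brings a reaction energy in electronic energy between the separate, relaxed molecules of the two sides at ωB97M-V/def2-TZVP//B3LYP-D3(BJ)/def2-SVP in the gas phase that comes to -2.9 kcal/mol.

That leaves the shifts, and the dispersion term comes up for its own look. At B3LYP-D3(BJ)/def2-SVP, in electronic energy, the D3(BJ) dispersion term lowers the barrier, counted from the separated molecules, by 7.1 kcal/mol. And what of the remaining level? Set against B3LYP-D3(BJ)/def2-SVP, ωB97M-V/def2-TZVP//B3LYP-D3(BJ)/def2-SVP raises the barrier, counted from the separated molecules, by 12.3 kcal/mol, both in electronic energy in the gas phase.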